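`[CH2:9]=[N+:5]=[N-:2].CC(=O)[C:7](C)=[CH2:6]>>CC(=O)[C@@:7]1(C)[CH2:9][N:5]=[N:2][CH2:6]1`

`[CH2:9]=[N+:5]=[N-:2].C[C:7]([N+](=O)[O-])=[CH2:6]>>C[C@@:7]1([N+](=O)[O-])[CH2:9][N:5]=[N:2][CH2:6]1`

Read from left to right, both reactions drawn here are of one class: each is a 1,3-dipolar cycloaddition of a diazo compound to an alkene.

Same in both: diazomethane, `[CH2:9]=[N+:5]=[N-:2]`, is one partner, with C9 as its carbon, N5 as its central nitrogen and N2 as its terminal nitrogen. The other partner is an alkene with a methylene end, C6, doubly bonded to C7, and C7 carries a methyl group. Two bonds form in each reaction: C9-C7 and N2-C6. No bond breaks. C9-N5 drops to a single bond, and C7-C6 drops to a single bond. The one changed group sits directly on C7, an atom of the new bond C9-C7: the acetyl member has an acetyl group there, the nitro member a nitro group. In each product C7, C9, N5, N2 and C6 make up a five-membered ring, with N5 and N2 joined by a double bond. The acetyl member's product carries methyl and acetyl on ring atom C7, the nitro member's product methyl and nitro.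

All barriers here are electronic energies in the gas phase; the energies at both levels rest on the geometries optimised at B3LYP-D3(BJ)/def2-SVP; which barrier is the lower is said only for gaps over 1.0 kcal/mol; either member's barrier starts from the separated molecules. The acetyl member comes to a barrier of 18.9 kcal/mol at B3LYP/def2-SVP, the nitro member to one of 16.3 kcal/mol; the gap is 2.6 kcal/mol, and the lower barrier is the nitro member's. For the acetyl member the barrier at B3LYP-D3(BJ)/def2-SVP is 11.5 kcal/mol, for the nitro member it is 9.6 kcal/mol; the gap is 1.9 kcal/mol, and the lower barrier is the nitro member's. Set against B3LYP/def2-SVP, B3LYP-D3(BJ)/def2-SVP moves the acetyl member's barrier by -7.4 kcal/mol and the nitro member's by -6.7 kcal/mol; the gap between the two, counted as the nitro member's barrier less the acetyl member's, changes from -2.6 kcal/mol to -1.9 kcal/mol, by 0.7 kcal/mol. Across 122 counted pairs of 139 reactions in this class, the median size of a barrier's move is 7.0 kcal/mol, that of a gap's move 0.5 kcal/mol; 1.1 kcal/mol or less is the move of eight gaps in ten; where the gap is called at B3LYP/def2-SVP, in 102 pairs, the order holds at B3LYP-D3(BJ)/def2-SVP in 97, turns in none and is too close to call in 5; the count takes in this pair too. When a further pair of the class is taken up, the gap at B3LYP-D3(BJ)/def2-SVP is usually found within 1.1 kcal/mol of the gap at B3LYP/def2-SVP; against a gap's 0.5 kcal/mol, a barrier's own median move is 7.0 kcal/mol: twice as much or more; these numbers leave aside how near either level comes to the truth. This pair's gap moves by 0.7 kcal/mol, within the allowance of 1.1 kcal/mol; the pair's order holds: the nitro member has the lower barrier at B3LYP/def2-SVP and at B3LYP-D3(BJ)/def2-SVP.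

How often such an estimate holds was counted on some computed cases of the class; for further cases it may hold less often.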